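`[CH:3]#[N+:9][O-:7].C[C:8](c1ncco1)=[S:6]>>C[C@@:8]1(c2ncco2)[O:7][N:9]=[CH:3][S:6]1`

`C=C[C:3]#[N+:9][O-:7].C[C:8](c1ncco1)=[S:6]>>C=C[C:3]1=[N:9][O:7][C@@:8](C)(c2ncco2)[S:6]1`

The two reactions shown share their class: either one, taken from left to right as drawn, is a 1,3-dipolar cycloaddition of a nitrile oxide to a thiocarbonyl group.

One change between the two: the hydrogen on C3 in the hydrogen member is a vinyl group in the vinyl member. Left-hand side of each reaction: two molecules. One is the nitrile oxide, a chain of C3, N9 and O7 with a triple bond C3-N9, a single bond N9-O7, a formal positive charge on N9 and a formal negative charge on O7. The other, identical in both members, is the thiocarbonyl partner, with a double bond between C8 and S6; C8 also carries a methyl group and an oxazole ring. Right-hand side: one molecule, a five-membered ring running C3, S6, C8, O7, N9 and back to C3. Two bonds form: C3-S6 and O7-C8. No bond is gone outright. The S6-C8 double bond drops to a single bond, C3-N9 is a double bond on the right-hand side, and the formal charges are gone. The changed group stands directly on C3, an atom whose bonds change: on the left-hand side at the end of the nitrile oxide, on the right-hand side on the ring carbon between S6 and N9.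

The four reaction energies are electronic energies, computed for the gas phase; for both members the reaction energy is taken between the separate, relaxed molecules of the two sides, right-hand side less left-hand side; reactants and products keep the structures optimised at B3LYP-D3(BJ)/def2-SVP, at whichever level their energy is computed; two reaction energies within 1.0 kcal/mol of each other are too close to call; otherwise the more negative one is named as the lower.

For the reaction energy at M06-2X/def2-TZVP the calculation returns -40.3 kcal/mol for the hydrogen member and -40.7 kcal/mol for the vinyl member, 0.4 kcal/mol from each other: no lower member is named.

At ωB97M-V/def2-TZVP the hydrogen member shows a reaction energy of -43.5 kcal/mol, the vinyl member one of -44.9 kcal/mol: the vinyl member is lower in reaction energy by 1.4 kcal/mol.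

The difference, the vinyl member's reaction energy less the hydrogen member's, is itself a reaction energy: that of a formal exchange, the vinyl member's reaction run forwards and the hydrogen member's run backwards.

On going from M06-2X/def2-TZVP to ωB97M-V/def2-TZVP the reaction energy of the hydrogen member shifts by -3.2 kcal/mol, the one of the vinyl member by -4.2 kcal/mol; the difference between the two changes by 1.0 kcal/mol, from -0.4 kcal/mol to -1.4 kcal/mol.

From 59 reactions of this class 83 pairs were formed and counted: signs aside, the median is 3.0 kcal/mol for a reaction energy's shift and 0.9 kcal/mol for a difference's change, and 1.2 kcal/mol bounds the change in eight pairs out of ten; ranking is possible at M06-2X/def2-TZVP for 56 pairs: at ωB97M-V/def2-TZVP the ranking comes out the same in 53, opposite in none, too close to call in 3; this pair was itself counted for the class.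

If a further pair from the class is to be judged, estimate the difference at ωB97M-V/def2-TZVP by the one at M06-2X/def2-TZVP; eight times out of ten the two lie within 1.2 kcal/mol; of the 56 ranked pairs the ranking survives in 53; for a single reaction energy the median shift is 3.0 kcal/mol: at least twice a difference's 0.9 kcal/mol; the counts compare one setting with the other and give no verdict on either level.

For this pair the rule is off by 1.0 kcal/mol, a miss within the 1.2 kcal/mol that covers eight pairs in ten; the call is too close at M06-2X/def2-TZVP; at ωB97M-V/def2-TZVP the lower reaction energy belongs to the vinyl member.

How often such an estimate holds was counted on some computed cases of the class; for further cases it may hold less often.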